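On seeing `Br[C:6]([CH:2]=[CH2:4])=[CH2:9].Fc1ccc(C[CH:1]=[O:7])cc1>>Fc1ccc(C[C@@H:1]2[CH2:9][C:6](Br)=[CH:2][CH2:4][O:7]2)cc1`, the forecaster thought of the aldehyde's carbonyl group as the two-atom partner and of the brominated diene as the four-carbon unit. The forecaster judged that no catalyst was present, and it reasoned that the aldehyde would be a weak electrophile and the diene a weak nucleophile. It argued that a strong carbonyl pi bond and a poorly matched oxygen terminus would add to the climb. The forecaster reasoned that the bromine on C6 would enlarge the orbital lobe on the neighbouring terminus C9 and make C9 the more nucleophilic end. It expected the bond from C9 to C1 to run ahead of the bond from C4 to O7, with the carbon-oxygen distance still stretched. It pictured the transition state roughly midway between reactants and product. What has to be settled, then, is the height of the barrier, two distances and a position on the path.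

The step drawn here, read from left to right, is a hetero-Diels-Alder reaction of a diene with a heterodienophile. Partner A is `[CH2:4]=[CH:2][C:6](=[CH2:9])Br`, which bears C2, C4, C6 and C9, and partner B is `[O:7]=[CH:1]Cc1ccc(F)cc1`, which bears C1 and O7. What can be read from the drawing alone? In the product C9 is bonded to C1 and C4 to O7, so a six-membered ring closes with O7 in it. Two bonds form, C9-C1 and C4-O7. C6-C2 rises to a double bond, while C9-C6, C2-C4 and C1-O7 each drop to a single bond. The bromine stays on C6, and the arm carrying the fluorinated benzene ring stays on C1.

Is there an intermediate to reckon with? The path runs in one stage, and its saddle point has a single imaginary frequency of 557i cm-1. How far apart are the reacting atoms there? The optimised structure has a C9-C1 distance of 2.03 Å at the transition state. The forecast of 2.05 Å for C9-C1 proved 0.02 Å too long, which counts as a hit. The carbon-oxygen contact comes in with a C4-O7 distance of 2.07 Å. The forecast of 2.28 Å for C4-O7 proved 0.21 Å too long. The closed ring has a C9-C1 distance of 1.53 Å at the product end of the path and a C4-O7 distance of 1.41 Å.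

Distances alone leave open how much bonding exists at the saddle point, so a measure of bonding is needed. By bond order is meant the Wiberg bond order in the IAO basis, by charge the IAO charge. The calculation has a bond order of 0.47 for C9-C1 at the transition state and a bond order of 0.33 for C4-O7. Inside the diene stand a bond order of 1.38 for C6-C2, a bond order of 1.40 for C9-C6 and a bond order of 1.49 for C2-C4. The carbonyl bond shows a bond order of 1.45 for C1-O7. Measured against the whole path, C9-C1 has made 48% of its change in bond order, and C4-O7 has made 34% of its change in bond order. On average the two forming bonds stand at 41% of their change in bond order. The blind forecast that the transition state would be central holds: the transition state is central.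

Which way has charge moved by then? Partner A has given up 0.20 e of charge at the transition state, and partner B has taken up 0.20 e of charge at the transition state. Which orbital pair lies closer in energy? The gap from the HOMO of partner A to the LUMO of partner B at B3LYP-D3(BJ)/def2-SVP, 5.8 eV, is larger than the gap from the HOMO of partner B to the LUMO of partner A at B3LYP-D3(BJ)/def2-SVP, 5.4 eV.

Now the energies, and their convention has to be fixed beforehand. The setting, unless another is named: electronic energy, B3LYP-D3(BJ)/def2-SVP, the gas phase, with a barrier measured from the separated molecules. What does it cost to bend the two molecules into shape? Reaching the saddle point takes 25.5 kcal/mol of electronic energy to distort partner A into its transition-state shape at B3LYP-D3(BJ)/def2-SVP in the gas phase. Beside it stands 14.4 kcal/mol of electronic energy to distort partner B into its transition-state shape at B3LYP-D3(BJ)/def2-SVP in the gas phase. Against these costs stands an electronic interaction energy of -22.6 kcal/mol between the two distorted partners at the transition state at B3LYP-D3(BJ)/def2-SVP in the gas phase. The whole step carries a reaction energy of -30.1 kcal/mol in electronic energy between the separate, relaxed molecules of the two sides at B3LYP-D3(BJ)/def2-SVP in the gas phase.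

How high is the barrier, and how much does the answer depend on the functional? One figure is a barrier that comes to 19.6 kcal/mol in electronic energy above the separated molecules at M06-2X/6-31G(d)//B3LYP-D3(BJ)/def2-SVP in the gas phase. Another is a barrier that comes to 15.3 kcal/mol in electronic energy above the separated molecules at PBE0-D3(BJ)/def2-SVP//B3LYP-D3(BJ)/def2-SVP in the gas phase. The main figure for this step is a barrier that comes to 17.2 kcal/mol in electronic energy above the separated molecules at B3LYP-D3(BJ)/def2-SVP in the gas phase. The blind forecast of 26.0 kcal/mol for the barrier in electronic energy above the separated molecules at B3LYP-D3(BJ)/def2-SVP in the gas phase proved 8.8 kcal/mol too high.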